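Two bonds have to be made in `C[C:2](Cl)=[C:8]=O.COC(C)=[C:6]=[O:1]>>CO/C(C)=[C:6]1\[C@:2](C)(Cl)[C:8](=O)[O:1]1`: C2-C6 and C8-O1. Those are the new ones. Nothing is cut outright. C2-C8 drops to a single bond. C6-O1 drops to a single bond.

Let me place the atoms. C2 carries a methyl group and a chlorine, and it is double-bonded to C8. C8 keeps its own oxygen as a carbonyl. In the other molecule, C6 is double-bonded to O1. The other neighbour of C6 is the carbon with the methoxy and methyl groups, and that double bond stays as drawn. Now I walk the new ring: C2, C6, O1, C8, back to C2. Four ring atoms. The drawing is settled.

The step drawn here, read from left to right, is a [2+2] cycloaddition of two ketenes to a 4-alkylidene beta-lactone (the diketene type).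

Now the energies. I fix the structures first: the saddle point and the minima on both sides were optimised at B3LYP-D3(BJ)/def2-SVP in gas phase. Each further level is a single point on those geometries: B3LYP/def2-SVP, then M06-2X/6-31G(d). So I have three levels and one saddle point. What does each level give for the barrier? What does each give for the reaction energy? How large is each shift against the level of the geometry, and in which direction? I take them in that order.

I settle the convention before any number. Barriers are counted from the separated molecules; unless something else is named they are given in electronic energy, in the gas phase, at B3LYP-D3(BJ)/def2-SVP.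

I begin with the level of the geometry. The calculation gives a barrier of 11.0 kcal/mol in electronic energy above the separated molecules at B3LYP-D3(BJ)/def2-SVP in the gas phase. Now the next single point on my list. It gives a barrier of 18.4 kcal/mol in electronic energy above the separated molecules at B3LYP/def2-SVP//B3LYP-D3(BJ)/def2-SVP in the gas phase. The remaining single point comes to a barrier of 12.2 kcal/mol in electronic energy above the separated molecules at M06-2X/6-31G(d)//B3LYP-D3(BJ)/def2-SVP in the gas phase.

Next I compare the two sides of the step. I keep the same order of levels. I start with a reaction energy of -45.7 kcal/mol in electronic energy between the separate, relaxed molecules of the two sides at B3LYP-D3(BJ)/def2-SVP in the gas phase. The next entry is a reaction energy of -39.7 kcal/mol in electronic energy between the separate, relaxed molecules of the two sides at B3LYP/def2-SVP//B3LYP-D3(BJ)/def2-SVP in the gas phase. The third is a reaction energy of -50.2 kcal/mol in electronic energy between the separate, relaxed molecules of the two sides at M06-2X/6-31G(d)//B3LYP-D3(BJ)/def2-SVP in the gas phase.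

Back to the saddle point, for the shifts. I take them in the same order.

Set against B3LYP-D3(BJ)/def2-SVP, B3LYP/def2-SVP//B3LYP-D3(BJ)/def2-SVP raises the barrier, counted from the separated molecules, by 7.5 kcal/mol, both in electronic energy in the gas phase.

Set against B3LYP-D3(BJ)/def2-SVP, M06-2X/6-31G(d)//B3LYP-D3(BJ)/def2-SVP raises the barrier, counted from the separated molecules, by 1.2 kcal/mol, both in electronic energy in the gas phase.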